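In `[CH:9]#[N+:3][S-:1].CCC[C:5]1=[CH:4]CCC1>>CCC[C@:5]12CCC[C@H:4]1[CH:9]=[N:3][S:1]2`, two new bonds have to be made, C9-C4 and S1-C5, while C9-N3 and C4-C5 each give up one bond order and stay in place. The step drawn here, read from left to right, is a 1,3-dipolar cycloaddition of a nitrile sulfide to an alkene.

The nitrile sulfide `[CH:9]#[N+:3][S-:1]` is a chain of three heavy atoms, with N3 in the middle. C9 stands at one end and carries a single hydrogen and no other substituent. It is joined to N3 by a triple bond. S1 stands at the other end, joined to N3 by a single bond, and has no further neighbour. As drawn, N3 bears a formal positive charge and S1 a formal negative charge, so the two ends of the chain are a carbon and a sulfur that both have a bond to gain.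

The alkene `CCC[C:5]1=[CH:4]CCC1` is a five-membered carbon ring with its double bond between C4 and C5, and three methylene groups complete the ring. C5 carries the propyl chain and has no hydrogen. C4 carries one hydrogen. The two reacting carbons therefore differ as drawn, and the pairing in this reaction is specific: the carbon end of the chain, C9, goes to the hydrogen-bearing C4, and the sulfur end, S1, goes to the propyl-bearing C5.

C4-C5 drops to a single bond, and C9-N3 is drawn as a double bond in the product `CCC[C@:5]12CCC[C@H:4]1[CH:9]=[N:3][S:1]2`. New in that product is a five-membered ring of S1, N3, C9, C4 and C5, fused to the carbon ring along C4-C5, and it carries no formal charge. C5 now bears sulfur beside its propyl chain, and C4 bears C9 beside its hydrogen. Both C4 and C5 are stereocentres in the structure as drawn.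

Counted from the separated molecules; in this class two molecules meet at the saddle point; all at B3LYP-D3(BJ)/def2-SVP, geometries and harmonic frequencies too, as ideal gases at 298.15 K and 1 atm each. Added here are the changes in zero-point energy and thermal enthalpy and the entropy term, which is minus the temperature times the change in entropy. A correction of +12.2 kcal/mol leads from 4.3 kcal/mol in electronic energy to 16.5 kcal/mol in free energy. Two molecules become one unit at the saddle point, so free motion turns into vibration: the entropy term alone comes to +11.7 kcal/mol. 491 reactions of the class are counted: their median correction is +13.3 kcal/mol, and four of five run from +12.2 kcal/mol to +14.8 kcal/mol; here it lies at the lower end of that range. Among these reactions a correction of +13.3 kcal/mol brought the electronic barrier to the one in free energy, within a margin of 1.5 kcal/mol, in at least four cases in five. For this reaction the sum is 17.6 kcal/mol, the computed barrier 16.5 kcal/mol: a gap of 1.1 kcal/mol, inside the margin.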